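What could the forecaster see, and what could it not? It had the structures as drawn and the bonds that change. It had none of the calculation's numbers. The reaction on its page was `Cl[C:6]#[N+:1][N-:7]c1ccccc1.CNC(=O)[CH:9]=[CH2:8]>>CNC(=O)[C@H:9]1[N:7](c2ccccc2)[N:1]=[C:6](Cl)[CH2:8]1`.

The step drawn here, read from left to right, is a 1,3-dipolar cycloaddition of a nitrile imine to an alkene.

Partner A is `Cl[C:6]#[N+:1][N-:7]c1ccccc1`, which bears N1, C6 and N7, and partner B is `[CH2:8]=[CH:9]C(=O)NC`, which bears C8 and C9.

What does the drawing itself tell us? C6 carries the chlorine and is triply bonded to N1, which bears a formal positive charge. N7 bears a formal negative charge and the phenyl group. In partner B, C8 is the methylene end of the double bond, and C9 carries the amide group, which has a methyl group on its nitrogen. Two bonds form, C6-C8 and N7-C9, and C8-C9 drops to a single bond. The drawn product carries a five-membered ring. In that ring C6 keeps the chlorine and is doubly bonded to N1, N7 keeps the phenyl group, and C9 keeps the amide group.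

Three things remain unknown from the drawing alone: the height of the barrier, the lengths of the forming bonds at the transition state, and the position of that transition state on the path. The forecaster had to reason toward all three. The forecaster reasoned that C6 was the more nucleophilic end of partner A. It reasoned that C8 was the more electrophilic end of partner B, and that this pair should engage first and most tightly. The forecaster thought that N7 was the less nucleophilic end, and that it should reach toward C9 from a greater distance. C6-C8 was therefore expected to be clearly the shorter of the two forming bonds. The forecaster judged the dipole to be reactive and high in energy, and it judged the alkene to be activated. It concluded that the frontier-orbital gap should be small and that the barrier should be low. The forecaster pictured both forming bonds as still long at the saddle point, and it concluded that the transition state should be early.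

Each of these claims now needs its number, and geometry is the first thing to settle. How long is the bond between C6 and C8 at the saddle point? The optimised structure has C6-C8 at 2.44 Å at the transition state, and the forecast of 2.15 Å for C6-C8 is 0.29 Å shorter than the calculated value. What of the bond between N7 and C9? The same structure has N7-C9 at 2.52 Å. The forecast of 2.45 Å for N7-C9 is 0.07 Å shorter than the calculated value and counts as a hit.

A length at the saddle point needs its end point for comparison. What are these bonds in the finished ring? The finished ring has C6-C8 at 1.51 Å at the product end of the path and N7-C9 at 1.47 Å.

Lengths are one measure, and a second one is needed. Charges are IAO charges and bond orders are Wiberg bond orders in the IAO basis, at B3LYP-D3(BJ)/def2-SVP. At the saddle point the two forming bonds carry a C6-C8 bond order of 0.19 at the transition state and an N7-C9 bond order of 0.13. The two bonds already present in the partners stand at a C8-C9 bond order of 1.73 and an N1-N7 bond order of 1.46.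

How far has each forming bond come along its own course? C6-C8 stands at 19% of its change in bond order, and N7-C9 stands at 13% of its change in bond order. On average the two forming bonds stand at 16% of their change in bond order, with a synchronicity of 0.81 at the transition state. As to where the saddle point lies on the path, the blind forecast that the transition state would be early holds: the transition state is early.

The energies come next, and their terms must be fixed before any of them is quoted. Unless the sentence names something else, read every energy as enthalpy at ωB97M-V/def2-TZVP on geometries from B3LYP-D3(BJ)/def2-SVP in the gas phase and every barrier as measured from the complex of the two partners. What does it cost to bring each partner into the shape it has at the saddle point? Partner A needs 6.2 kcal/mol of electronic energy to distort partner A into its transition-state shape at B3LYP-D3(BJ)/def2-SVP in the gas phase. Partner B needs 3.2 kcal/mol of electronic energy to distort partner B into its transition-state shape at B3LYP-D3(BJ)/def2-SVP in the gas phase. Against these costs stands an electronic interaction energy of -13.6 kcal/mol between the two distorted partners at the transition state at B3LYP-D3(BJ)/def2-SVP in the gas phase.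

What does the step as a whole deliver? Its two ends are separated by a -69.7 kcal/mol reaction energy in enthalpy between the minima at the two ends of the path at ωB97M-V/def2-TZVP//B3LYP-D3(BJ)/def2-SVP in the gas phase.

That leaves the barrier. How high is it, and how much does the answer move from one method to another? With the saddle point and the minima on both sides kept as optimised at B3LYP-D3(BJ)/def2-SVP, the barrier in enthalpy above the complex of the two partners in the gas phase comes to 3.0 kcal/mol at B3LYP-D3(BJ)/def2-SVP, 4.1 kcal/mol at B3LYP-D3(BJ)/def2-TZVP, 6.6 kcal/mol at M06-2X/6-311+G(d,p), 6.9 kcal/mol at ωB97X-D/def2-TZVP and 6.2 kcal/mol at ωB97M-V/def2-TZVP. The blind forecast of 9.0 kcal/mol for the barrier in enthalpy above the complex of the two partners at ωB97M-V/def2-TZVP//B3LYP-D3(BJ)/def2-SVP in the gas phase lies 2.8 kcal/mol over the calculated value.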